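Exam question: which bonds change in the step `N/C(O)=C(/O)[C:5](N)([OH:4])[CH3:1]>>N/C(O)=C(/O)[C:5](N)=[O:4].[CH4:1]`, and what does the calculation give for its barrier?

The bond to be made is C1-H4, and the bonds to be broken are O4-H4 and C5-C1. What is called its class here: steps of two public data sets, computed anew, whose bonds form, break and change in order between the same elements and in the same pattern as this one's.

The reactant `[CH3:1][C:5](N)([OH:4])/C(O)=C(\N)O` is one open-chain molecule, with no ring and no formal charge. Its carbon skeleton runs from the methyl carbon C1 through C5 to a carbon-carbon double bond. C5 is saturated and bears four groups: the methyl group of C1, the hydroxyl group made up of O4 and H4, an amino group, and the near carbon of the double bond. That near carbon bears a hydroxyl group of its own, and the far carbon of the double bond bears an amino group and a third hydroxyl group. All of this substitution beyond C5 carries no label, and the double bond is drawn alike on both sides of the reaction.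

The reacting atoms are four: C1, H4, O4 and C5. In the reactant, H4 is bonded to O4, and O4 and C1 are both bonded to C5. In this single step, H4 passes from O4 to C1 and C5-C1 breaks. At the saddle point, these four atoms form a ring of four atoms.

One molecule gives two. C5-O4 rises to a double bond, and C5 now bears O4, the amino group and the carbon of the double bond: the primary amide `N[C:5](=[O:4])/C(O)=C(\N)O`. C1 has gained H4 as its fourth hydrogen and departs as methane, `C`.

Counted from the minimum at the reactant end of the path: electronic energies, gas phase, geometries from B3LYP-D3(BJ)/def2-SVP throughout. From B3LYP/def2-SVP to B3LYP-D3(BJ)/def2-SVP this step's barrier goes from 61.0 kcal/mol to 60.9 kcal/mol: by -0.1 kcal/mol. The 194 steps of its class computed alike show 0.0 kcal/mol in the median for that change, eight of ten between -0.4 kcal/mol and +0.4 kcal/mol: this step lies inside that span. Between B3LYP/def2-SVP and B3LYP-D3(BJ)/def2-SVP the class's median move is small, 0.0 kcal/mol: on a next step of this class computed alike it is the allowance that counts: 0.4 kcal/mol around the barrier at B3LYP/def2-SVP with the median added, as in eight of ten or more of these steps. For this step the sum is 61.0 kcal/mol and the barrier at B3LYP-D3(BJ)/def2-SVP 60.9 kcal/mol: 0.1 kcal/mol apart, within the allowance; with nothing added the two barriers lie 0.1 kcal/mol apart; this step is itself among the 194 steps counted. B3LYP-D3(BJ)/def2-SVP puts this step's barrier too low: on the same geometries ωB97M-V/def2-TZVP gives 68.4 kcal/mol.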